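`CS[C:2](=[S:7])[O:8][C:5](C)(C)[CH2:3]c1ccco1`

One group separates the two structures on our board, and it stands on C3: in `CSC(=S)OC(C)(C)Cc1ccco1` that carbon bears a 2-furyl ring, and in `CSC(=S)OC(C)(C)CCOC(C)=O` it bears an acetoxymethyl group. Nothing else differs. Let us write out the step for the 2-furyl member, `CS[C:2](=[S:7])[O:8][C:5](C)(C)[CH2:3]c1ccco1>>CS[C:2]([SH:7])=[O:8].C[C:5](C)=[CH:3]c1ccco1`, and keep the same labels for the acetoxymethyl member. H3-S7 forms, H3-C3 breaks and C5-O8 breaks. C3-C5 rises to a double bond, O8-C2 rises to a double bond, and C2-S7 drops to a single bond. The reacting atoms H3, C3, C5, O8, C2 and S7 make a ring of six atoms at the transition state. The changed group therefore sits on a reacting atom, the carbon whose bond to H3 breaks.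

We have two questions for the board. What does this one change do to the barrier, and what does it do to each forming and breaking bond? For the energies, unless something else is named, barriers are counted from the reactant at its lowest located minimum and given in electronic energy, in the gas phase, at ωB97M-V/def2-TZVP//B3LYP-D3(BJ)/def2-SVP. Going from the acetoxymethyl member to the 2-furyl member raises the barrier in electronic energy above the reactant at its lowest located minimum at ωB97M-V/def2-TZVP//B3LYP-D3(BJ)/def2-SVP in the gas phase by 3.1 kcal/mol, from 33.5 kcal/mol to 36.6 kcal/mol.

Now we look at the two transition states, one bond at a time; the bond orders are of Wiberg's kind, in the IAO basis and the charges are IAO charges, at B3LYP-D3(BJ)/def2-SVP. The group stands on C3. The bond to ask about is H3-C3. In the calculation, H3-C3 at the transition state of the acetoxymethyl member, 1.20 Å, is shorter than that bond at the transition state of the 2-furyl member, 1.25 Å. Next we turn to the contact between that hydrogen and the sulfur: H3-S7 at the transition state of the 2-furyl member, 1.80 Å, is shorter than that bond at the transition state of the acetoxymethyl member, 1.91 Å. And the bond that leaves C5? In the optimised structures, C5-O8 at the transition state of the acetoxymethyl member, 2.32 Å, is longer than that bond at the transition state of the 2-furyl member, 2.21 Å.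

Which bond has come furthest within each member? C5-O8 is further along than H3-S7 at the transition state of the 2-furyl member, and C5-O8 is further along than H3-C3 at the transition state of the 2-furyl member. At the transition state of the acetoxymethyl member, C5-O8 is further along than H3-S7, and C5-O8 is further along than H3-C3 at the transition state of the acetoxymethyl member.

What charge sits on the two atoms of that breaking bond? The charge on C5 at the transition state of the 2-furyl member, 0.25 e, is more negative than that at the transition state of the acetoxymethyl member, 0.29 e, and the charge on O8 at the transition state of the 2-furyl member, -0.45 e, is more positive than that at the transition state of the acetoxymethyl member, -0.48 e. On the sulfur receiving the hydrogen, the charge on S7 at the transition state of the acetoxymethyl member, -0.28 e, is more negative than that at the transition state of the 2-furyl member, -0.23 e. Then we come to the hydrogen in transit and its carbon: the two members are about the same in the charge on H3 and the charge on C3, all at the transition state.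

Where do the saddle points stand on the path? The transition state is central in both members. And where does the step end? The reaction energy in electronic energy between the separate, relaxed molecules of the two sides at ωB97M-V/def2-TZVP//B3LYP-D3(BJ)/def2-SVP in the gas phase for the 2-furyl member, 11.4 kcal/mol, is lower than that for the acetoxymethyl member, 12.7 kcal/mol.

Does the barrier go along with the H3-S7 distance at the transition state?

In this pair the lower barrier in electronic energy above the reactant at its lowest located minimum at ωB97M-V/def2-TZVP//B3LYP-D3(BJ)/def2-SVP in the gas phase goes with the longer H3-S7 distance at the transition state.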